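Start with what the drawing shows: `C[CH:2]=[N+:1]=[N-:9].COC[CH:5]=[C:7](C)C>>COC[C@@H:5]1[N:9]=[N:1][C@H:2](C)[C:7]1(C)C`. The diazo carbon C2 carries a methyl group and one hydrogen. It is bonded to N1, which is bonded in turn to the end nitrogen N9. As drawn, N1 has a formal plus charge and N9 a formal minus charge, and the product has neither. The alkene carbons are C5 and C7: C5 holds one hydrogen and a methoxymethyl group, and C7 holds two methyl groups.

As drawn, from left to right, this step is a 1,3-dipolar cycloaddition of a diazo compound to an alkene.

Two new bonds form, C2-C7 and N9-C5. So the end nitrogen goes to the carbon with the methoxymethyl group, and the diazo carbon goes to the carbon with the two methyl groups. C2-N1 drops to a single bond, and C7-C5 drops to a single bond. The atoms C5, N9, N1, C2 and C7 make up a ring of five in the product, and C2 and C5 are its two stereocentres.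

Anyone planning this reaction wants one figure: how high is the barrier? That short question hides several others. Counted from where? Scored by which method? In what medium? How far does the figure move when only the method changes, and how far when a solvent replaces the gas phase?

First the terms: unless something else is named, an energy here is an electronic energy at ωB97M-V/def2-TZVP on geometries from B3LYP-D3(BJ)/def2-SVP in the gas phase and a barrier is counted from the separated molecules. For this saddle point the calculation comes to a 17.0 kcal/mol barrier above the separated molecules, in electronic energy at ωB97M-V/def2-TZVP//B3LYP-D3(BJ)/def2-SVP in the gas phase.

The method is the first thing to change, while the atoms stay exactly where they were. Level after level on the same structures (the saddle point and the minima on both sides, from B3LYP-D3(BJ)/def2-SVP), the barrier in electronic energy above the separated molecules in the gas phase reads 13.0 kcal/mol at B3LYP-D3(BJ)/def2-SVP, 21.6 kcal/mol at B3LYP/6-31G(d), 16.8 kcal/mol at ωB97X-D/6-311+G(d,p) and 17.0 kcal/mol at ωB97M-V/def2-TZVP. Next comes each gap against the method that produced the geometries. With B3LYP-D3(BJ)/def2-SVP as the reference, B3LYP/6-31G(d)//B3LYP-D3(BJ)/def2-SVP gives a barrier, counted from the separated molecules, that is 8.6 kcal/mol higher, in electronic energy in the gas phase. Alongside it, with B3LYP-D3(BJ)/def2-SVP as the reference, ωB97X-D/6-311+G(d,p)//B3LYP-D3(BJ)/def2-SVP gives a barrier, counted from the separated molecules, that is 3.8 kcal/mol higher, in electronic energy in the gas phase.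

Solvent comes last, with two solvents and two continuum models for each. For one solvent, at B3LYP-D3(BJ)/def2-SVP, in electronic energy, a conductor-like polarizable continuum model of acetonitrile in place of the gas phase moves the barrier, counted from the separated molecules, by 0.9 kcal/mol: the two values count as about the same, and at B3LYP-D3(BJ)/def2-SVP, in electronic energy, the SMD (solvation model based on density) continuum model of acetonitrile in place of the gas phase moves the barrier, counted from the separated molecules, by 0.6 kcal/mol: the two values count as about the same. For the second solvent, at B3LYP-D3(BJ)/def2-SVP, in electronic energy, a conductor-like polarizable continuum model of toluene in place of the gas phase moves the barrier, counted from the separated molecules, by 0.5 kcal/mol: the two values count as about the same, and at B3LYP-D3(BJ)/def2-SVP, in electronic energy, the SMD (solvation model based on density) continuum model of toluene in place of the gas phase moves the barrier, counted from the separated molecules, by 0.7 kcal/mol: the two values count as about the same.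

Where does the step lead? It ends at the ring `COC[C@@H]1N=N[C@H](C)C1(C)C`, with a nitrogen-nitrogen double bond inside it. The step shows a reaction energy that comes to -27.5 kcal/mol between the minima at the two ends of the path, in electronic energy at B3LYP-D3(BJ)/def2-SVP in the gas phase. The same step shows a reaction energy that comes to -35.7 kcal/mol between the minima at the two ends of the path, in electronic energy at ωB97M-V/def2-TZVP//B3LYP-D3(BJ)/def2-SVP in the gas phase.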